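I read the drawing before anything else. The trifluoromethyl case is `FC(F)(F)[C:7]([CH:10]=[C:2]=[O:8])=[O:1].Fc1ccc([C:4]#[CH:5])cc1>>Fc1ccc(-[c:4]2[c:2](=[O:8])[cH:10][c:7](C(F)(F)F)[o:1][cH:5]2)cc1`. I take the two partners apart. In `FC(F)(F)[C:7]([CH:10]=[C:2]=[O:8])=[O:1]`, C7 carries the trifluoromethyl group and is double-bonded to O1. C7 is also joined to C10, and C10 is joined to the ketene carbon C2, which carries O8. The other partner is `[CH:5]#[C:4]c1ccc(F)cc1`. Its alkyne has C4 on the fluorophenyl ring and C5 at the terminal end. The second case changes one group and nothing else: `[O:8]=[C:2]=[CH:10][C:7](=[O:1])Cl` has chloro on C7. The alkyne stays the same.

Now the bonds. Two bonds form: O1-C5 and C2-C4. The product `[O:8]=[c:2]1[cH:10][c:7](C(F)(F)F)[o:1][cH:5][c:4]1-c1ccc(F)cc1` is a six-membered ring. I fix the position of the change. The varied group sits on C7, and C7 forms no new bond. It stands next to O1, which does form one.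

What would a change on C7 do to the barrier? The forecaster reasoned that the ketene partner would act as an electron-poor heterodiene toward the alkyne. It expected a lower empty orbital on that heterodiene to ease the approach. The forecaster thought chloro would withdraw through the sigma framework, but it would also give back a lone pair to the adjacent carbonyl. The trifluoromethyl group should withdraw purely and strongly, and it should lower the empty orbital further. The forecaster expected the trifluoromethyl member to have the lower barrier. The forecaster reasoned that one atom of distance from the reacting centres would limit the gap.

Barriers are counted from the separated molecules; unless something else is named they are given in electronic energy, in the gas phase, at ωB97M-V/def2-TZVP//B3LYP-D3(BJ)/def2-SVP. The blind forecast that the trifluoromethyl member would have the lower barrier holds: the barrier in electronic energy above the separated molecules at ωB97M-V/def2-TZVP//B3LYP-D3(BJ)/def2-SVP in the gas phase for the chloro member, 27.4 kcal/mol, is higher than that for the trifluoromethyl member, 23.7 kcal/mol. Now the size of the gap. The blind forecast of 1.5 kcal/mol for the gap by which the trifluoromethyl member would lie below the other, both barriers taken in electronic energy above the separated molecules at ωB97M-V/def2-TZVP//B3LYP-D3(BJ)/def2-SVP in the gas phase, came out 2.2 kcal/mol too small. Member against member, the barrier in electronic energy above the separated molecules at ωB97M-V/def2-TZVP//B3LYP-D3(BJ)/def2-SVP in the gas phase of the chloro member lies 3.7 kcal/mol above that of the trifluoromethyl member.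

I move to the transition states. Bond orders are Wiberg bond orders in the IAO basis, at B3LYP-D3(BJ)/def2-SVP. O1 is the reacting atom bonded to C7, so I start with O1-C5 and then take C2-C4. The trifluoromethyl member shows lengths of 2.10 Å for O1-C5 and 2.13 Å for C2-C4 at the transition state of the trifluoromethyl member. The chloro member shows lengths of 2.13 Å for O1-C5 and 2.10 Å for C2-C4 at the transition state of the chloro member. The two members are about the same in the O1-C5 distance and the mean share of their change in bond order that the two forming bonds have made, all at the transition state. Where do they stand on the path? The transition state is early in both members.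

How evenly do the two forming bonds change? The synchronicity at the transition state of the chloro member, 0.77, is smaller than that at the transition state of the trifluoromethyl member, 0.87. I note that and go on.

Where does the step end? The reaction energy in electronic energy between the separate, relaxed molecules of the two sides at ωB97M-V/def2-TZVP//B3LYP-D3(BJ)/def2-SVP in the gas phase for the trifluoromethyl member, -54.8 kcal/mol, is lower than that for the chloro member, -44.6 kcal/mol.

One more pair of barriers remains. The barrier in electronic energy above the separated molecules at B3LYP-D3(BJ)/def2-SVP in the gas phase for the trifluoromethyl member, 16.0 kcal/mol, is lower than that for the chloro member, 20.3 kcal/mol.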